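Start with the groups on and next to the reacting atoms in `C/[N+:3]([CH2-:2])=[CH:1]/C#N.C[Se][CH:6]=[CH2:5]>>C[Se][C@@H:6]1[C@@H:1](C#N)[N:3](C)[CH2:2][CH2:5]1`. The step drawn here, read from left to right, is a 1,3-dipolar cycloaddition of an azomethine ylide to an alkene.

The ylide is a chain of three atoms: C1, N3 and C2. C1 carries one hydrogen and a cyano group, and a double bond ties it to N3. N3 carries a methyl group and a positive formal charge. C2 is a methylene end with a negative formal charge, joined to N3 by a single bond. One end of the ylide therefore bears the cyano group, the other end bears hydrogens alone, and the methyl group stands on the middle atom.

The alkene has two carbons. C6 carries one hydrogen and a selenium atom, and that selenium bears a methyl group. C5 is a methylene end with two hydrogens.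

The pairing of the atoms brings the two substituted carbons into contact, and the two methylene ends likewise. C1-C6 forms and C2-C5 forms, so two bonds form, one at each end of the ylide. C6-C5 drops to a single bond.

The product is a five-membered ring of N3, C1, C6, C5 and C2 with no formal charges and no double bond in the ring. Its nitrogen is a neutral amine nitrogen with the methyl group, C1 bears the cyano group, C6 bears the methylselanyl group, and both of these carbons are drawn as stereocentres. C2 and C5 are now two linked methylene groups. The transition state of this step has the endo shape.

On geometries from B3LYP-D3(BJ)/def2-SVP throughout: electronic energies in the gas phase, with barriers from the complex of the two partners. From the separated molecules this step's barrier at B3LYP-D3(BJ)/def2-SVP reads -1.9 kcal/mol: the minus sign means that the saddle point lies below them; they first bind to a complex 8.4 kcal/mol below them, and from that complex the barriers here are counted. Keep basis-set superposition in mind: with a double-zeta basis, partners that sit close use each other's basis functions, so the complex and the saddle point both come out a few kcal/mol too low relative to the separated molecules. At B3LYP-D3(BJ)/def2-SVP this step's barrier is 6.5 kcal/mol, at ωB97M-V/def2-TZVP 7.8 kcal/mol: a move by +1.3 kcal/mol. Over 308 steps of the class, computed alike, that change has a median of +1.5 kcal/mol; its middle eight tenths run from +0.4 kcal/mol to +2.5 kcal/mol: this step lies inside that span. Add the class's median to a barrier at B3LYP-D3(BJ)/def2-SVP: in eight of ten or more of these steps the sum lay within 1.1 kcal/mol of the barrier at ωB97M-V/def2-TZVP; on a next step of the class allow for as much. For this step the sum is 8.0 kcal/mol and the barrier at ωB97M-V/def2-TZVP 7.8 kcal/mol: 0.2 kcal/mol apart, within the allowance; taken as it is, the barrier at B3LYP-D3(BJ)/def2-SVP misses that at ωB97M-V/def2-TZVP by 1.3 kcal/mol; this step is itself among the 308 steps counted.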